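In `CC(=O)[N-:2][N+:5](C)=[CH2:9].CC(=O)N[CH:7]=[CH2:3]>>CC(=O)N[C@H:7]1[N:2](C(C)=O)[N:5](C)[CH2:9][CH2:3]1` the bonds to make are C9-C3 and N2-C7, and the ones to give up are two double bonds: C9-N5 drops to a single bond, and C3-C7 drops to a single bond. As drawn, from left to right, this step is a 1,3-dipolar cycloaddition of an azomethine imine to an alkene.

The azomethine imine is a chain of three atoms, N2, N5 and C9. N2 carries the formal negative charge and an acetyl group. N5 carries the formal positive charge and a methyl group. C9 is a methylene end with two hydrogens. The alkene is a vinyl group on the nitrogen of an acetamide: C7 is the inner carbon, with the acetamido group and one hydrogen on it, and C3 is the terminal methylene. In the product, N2, N5, C9, C3 and C7 make up a ring of five atoms, and the formal charges on N2 and N5 are gone. C7 is now a stereocentre, drawn in one configuration, with N2, C3, the acetamido nitrogen and a hydrogen around it.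

Each barrier stands above the separated molecules; barriers are told in electronic energy, at B3LYP-D3(BJ)/def2-SVP; the geometries are those optimised in the gas phase, and a solvent model enters by single-point energies on them. The path computed for this step runs through the endo saddle point. For this step a barrier of 5.3 kcal/mol in the gas phase stands beside one of 8.3 kcal/mol in a conductor-like polarizable continuum model of toluene, a shift of +3.0 kcal/mol with the change of medium. Across the 222 steps counted in this class, the median of the shifts is +1.6 kcal/mol, and +0.8 kcal/mol to +2.6 kcal/mol is the span of eight in ten; this step, itself counted, lies above that span. As for a further step of this class, the estimate of the barrier in the conductor-like model of toluene is the value in the gas phase plus 1.6 kcal/mol, plus or minus 1.0 kcal/mol, the farthest that the span runs from its median; the margin tells how well the one medium's barrier can stand in for the other's, nothing on the continuum model's accuracy; the margin of this class is larger than half of its median shift (1.0 kcal/mol against 1.6 kcal/mol): in eight of ten counted steps the barrier shifts the same way, by +0.8 kcal/mol at one end and +2.6 kcal/mol at the other. For the step at hand, 5.3 kcal/mol plus 1.6 kcal/mol gives 6.9 kcal/mol, while the conductor-like model of toluene gives 8.3 kcal/mol, so that 1.4 kcal/mol lies between the two, outside the margin; with nothing added the gap would be 3.0 kcal/mol. B3LYP-D3(BJ)/def2-SVP puts this step's gas-phase barrier too low: on the same geometries ωB97M-V/def2-TZVP gives 12.6 kcal/mol.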